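Three hydroxyl groups stand on or next to the reacting carbons of `O[C:1](=[C:7]=[O:3])[CH:6](O)O>>O[C:1]([CH:7]=[O:3])=[C:6](O)O`: one on C1 and two on C6. A class here gathers steps in which the same bonds change; in this step a carbon-hydrogen bond forms, a carbon-hydrogen bond breaks, a carbon-carbon single bond becomes a double bond and a carbon-carbon double bond becomes a single bond; its fellow members are steps that start from one molecule, from a public data set, recomputed here. In the steps of one class the same bonds change and the same ones share an atom; the members have at most 8 non-hydrogen atoms.

The reactant, `[O:3]=[C:7]=[C:1](O)[CH:6](O)O`, is a ketene with an unbranched chain of three carbons. O3 stands at one end of the chain, doubly bonded to C7, and C7 is doubly bonded in turn to C1. C7 carries neither a hydrogen nor a hydroxyl group. C1, the middle carbon of the chain, bears one hydroxyl group and is singly bonded to C6. C6 holds two hydroxyl groups and H6, the one hydrogen on carbon in this molecule. C6 and C7 share C1 as a neighbour and are not bonded to each other. The C6-H6 bond breaks and the C7-H6 bond forms. C6-C1 rises to a double bond, and C1-C7 drops to a single bond. At the saddle point C1, C6, C7 and H6 form a four-membered ring, and O3 lies outside it. The product, `[O:3]=[CH:7][C:1](O)=[C:6](O)O`, has an aldehyde group at C7, which now bears the former H6, and C6, which has lost its hydrogen, now bears its two hydroxyl groups on a new double bond to C1.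

The two barriers are taken from the minimum at the reactant end of the path; one level serves throughout, B3LYP-D3(BJ)/def2-SVP in the gas phase, for geometries and harmonic frequencies too; in this class one molecule passes through the saddle point. Vibrations keep half a quantum each even at absolute zero: the zero-point energy; its change on the way to the saddle point goes into the barrier. With zero-point energy the barrier of this step reads 36.4 kcal/mol, in electronic energy 39.8 kcal/mol: they differ by the correction, -3.4 kcal/mol. Over 194 counted steps of the class: a median correction of -4.1 kcal/mol, -4.6 kcal/mol to -3.4 kcal/mol for four in five; this step's correction lies at the upper end of that range. With 4.1 kcal/mol taken off, the electronic barrier met the barrier with zero-point energy within 0.7 kcal/mol in at least four of five counted steps; the same serves for a further step of the class. Applied here the rule yields 35.7 kcal/mol, the calculation 36.4 kcal/mol; that leaves 0.7 kcal/mol, which is inside the margin.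

How often such an estimate holds was counted on some computed cases of the class; for further cases it may hold less often.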